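Groups at the reacting atoms, read straight off the drawing: `CO[C:2](=[O:4])[CH-:3][N+:1]#[C:7]c1ccccc1F>>CO[c:2]1[o:4][c:7](-c2ccccc2F)[n:1][cH:3]1`. As drawn, from left to right, this step is a ring closure of a C-acyl nitrile ylide to an oxazole.

On the left, C2 is the carbonyl carbon of a methyl ester: it bears a methoxy group, a double bond to O4, and C3. C3 carries one hydrogen and the formal negative charge, and its other neighbour is N1, which has the formal positive charge. N1 is triple-bonded to C7, and C7 bears a phenyl ring with a fluorine ortho to the point of attachment.

The right side is a neutral molecule with no formal charges: an oxazole, a five-membered ring holding one oxygen and one nitrogen, with a methoxy group and a fluorophenyl group as substituents. The one new bond is C7-O4, and it closes the ring. O4, a carbonyl oxygen on the left, is the ring oxygen on the right, and N1 is the ring nitrogen. C2-O4 drops to a single bond. C3-C2 rises to a double bond. C7-N1, triple on the left, is a double bond on the right, in a drawing with localised bonds.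

Reaction energies are differences between the reactant and the product, each at its lowest located minimum; both levels are run on one set of geometries, from B3LYP-D3(BJ)/def2-SVP; all energies are electronic energies in the gas phase. For this step the calculation gives a reaction energy of -22.3 kcal/mol at B3LYP-D3(BJ)/def2-SVP and of -19.9 kcal/mol at B3LYP-D3(BJ)/def2-TZVP; that is a shift of +2.4 kcal/mol. Over 54 counted steps of this class, the same change of level shifts the reaction energy by +2.3 kcal/mol in the median, by +1.6 kcal/mol to +3.0 kcal/mol in eight of ten; this step is not among those counted; it lies inside that span. With a further step of this class in hand, add 2.3 kcal/mol to its reaction energy at B3LYP-D3(BJ)/def2-SVP to estimate the one at B3LYP-D3(BJ)/def2-TZVP, give or take 0.7 kcal/mol (how far that span reaches from its median); the margin is on the shift between the two levels alone, not on how accurate either level is. On this step: -22.3 kcal/mol plus 2.3 kcal/mol gives -20.0 kcal/mol; the calculation at B3LYP-D3(BJ)/def2-TZVP has -19.9 kcal/mol, 0.1 kcal/mol away, inside the margin; if the 2.3 kcal/mol is left out, the gap comes to 2.4 kcal/mol. With the geometries unchanged, a better level, ωB97M-V/def2-TZVP, gives this step a reaction energy of -29.7 kcal/mol.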